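Which bonds have to be made and which broken in `Br[c:7]1[cH:6][cH:3]o[cH:1]1.N#CC/[N:4]=[CH:2]/c1ccccc1>>N#CC[N:4]1[C@H:3]2O[C@H:1]([C:7](Br)=[CH:6]2)[C@@H:2]1c1ccccc1`? Two bonds form, C1-C2 and C3-N4, and the drawing shows no atom pair coming apart. The remaining changes are changes of order: C2-N4 drops to a single bond, C1-C7 and C6-C3 each drop to a single bond, and C7-C6 rises to a double bond.

What do the atoms carry? C1 and C3 are the two ring carbons bonded to the oxygen, and C7 bears the bromine. On the other partner, C2 bears the phenyl group and N4 bears the cyanomethyl group. The oxygen stays bonded to both C1 and C3, so in the product it bridges them.

As drawn, from left to right, this step is a hetero-Diels-Alder reaction of a diene with a heterodienophile.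

Before any number can mean something, a sceptic has to ask where the structures come from. The saddle point and the minima on both sides were optimised at B3LYP-D3(BJ)/def2-SVP, and every other level here is a single point on those geometries. At the saddle point the reacting atoms form a ring of six atoms, and the structure is endo, with phenyl as the reference group.

That leaves open questions. How high is the barrier? What does each other level make of this same saddle point? What happens to the reaction energy? And how far from the geometry's own level does each single point stand?

Unless something else is named, an energy here is an electronic energy at B3LYP-D3(BJ)/def2-SVP in the gas phase and a barrier is counted from the separated molecules. On that footing the calculation arrives at a barrier that comes to 24.8 kcal/mol in electronic energy above the separated molecules at B3LYP-D3(BJ)/def2-SVP in the gas phase. The first single point on these structures yields a barrier that comes to 38.9 kcal/mol in electronic energy above the separated molecules at B3LYP/6-31G(d)//B3LYP-D3(BJ)/def2-SVP in the gas phase. A second single point, with another functional on the same basis set, yields a barrier that comes to 21.1 kcal/mol in electronic energy above the separated molecules at PBE0-D3(BJ)/def2-SVP//B3LYP-D3(BJ)/def2-SVP in the gas phase. A third, with yet another functional and another basis set, yields a barrier that comes to 28.7 kcal/mol in electronic energy above the separated molecules at ωB97M-V/def2-TZVP//B3LYP-D3(BJ)/def2-SVP in the gas phase.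

Now the two ends of the step, taken in the same sequence. The optimised minima themselves come with a 0.0 kcal/mol reaction energy in electronic energy between the separate, relaxed molecules of the two sides at B3LYP-D3(BJ)/def2-SVP in the gas phase. The first single point returns a 12.1 kcal/mol reaction energy in electronic energy between the separate, relaxed molecules of the two sides at B3LYP/6-31G(d)//B3LYP-D3(BJ)/def2-SVP in the gas phase. The second returns a -8.5 kcal/mol reaction energy in electronic energy between the separate, relaxed molecules of the two sides at PBE0-D3(BJ)/def2-SVP//B3LYP-D3(BJ)/def2-SVP in the gas phase. The third returns a -3.3 kcal/mol reaction energy in electronic energy between the separate, relaxed molecules of the two sides at ωB97M-V/def2-TZVP//B3LYP-D3(BJ)/def2-SVP in the gas phase.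

What remains to be known is the size and direction of each shift in the barrier. For the first single point, going from B3LYP-D3(BJ)/def2-SVP to B3LYP/6-31G(d)//B3LYP-D3(BJ)/def2-SVP, in electronic energy in the gas phase, raises the barrier, counted from the separated molecules, by 14.1 kcal/mol. For the second, going from B3LYP-D3(BJ)/def2-SVP to PBE0-D3(BJ)/def2-SVP//B3LYP-D3(BJ)/def2-SVP, in electronic energy in the gas phase, lowers the barrier, counted from the separated molecules, by 3.7 kcal/mol. And for the third, going from B3LYP-D3(BJ)/def2-SVP to ωB97M-V/def2-TZVP//B3LYP-D3(BJ)/def2-SVP, in electronic energy in the gas phase, raises the barrier, counted from the separated molecules, by 3.9 kcal/mol.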